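`F[C:5]F.C[C:1](C(F)(F)F)=[CH2:3]>>C[C@@:1]1(C(F)(F)F)[C:5](F)(F)[CH2:3]1`

`F[C:5]F.COC[C:1](C)=[CH2:3]>>COC[C@@:1]1(C)[C:5](F)(F)[CH2:3]1`

As drawn, from left to right, either reaction is an addition of a singlet carbene to an alkene (cyclopropanation).

Fixed in both reactions: the partner is difluorocarbene, a carbon C5 carrying two fluorines and nothing else. Each alkene has a C1-C3 double bond, with C3 as a bare methylene end and a methyl group on C1. The bond changes can be told once for both. C5-C3 forms, C5-C1 forms, and C3-C1 drops to a single bond. As drawn, no bond breaks outright.

Now the one difference. The varied group stands directly on C1, an atom that picks up a new bond, and C3 is its neighbour across the double bond. In the trifluoromethyl member that group is a carbon bearing three fluorines. In the methoxymethyl member it is a methylene attached to C1, then an ether oxygen, then a methyl. The bonds inside either group stay as drawn.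

Each product is a cyclopropane. Its ring holds C1, C3 and C5, with both fluorines on C5, two hydrogens on C3, and on C1 the methyl plus the varied group. C1 ends up with four different substituents and is drawn as one enantiomer.

A barrier means, for both members, the height above the separated molecules; the numbers compared are electronic energies in the gas phase; the geometries come from B3LYP-D3(BJ)/def2-SVP for both levels; which barrier is the lower is said only for gaps over 1.0 kcal/mol.

At M06-2X/def2-TZVP the barrier is 8.2 kcal/mol for the trifluoromethyl member and 5.1 kcal/mol for the methoxymethyl member; between the two lies a gap of 3.1 kcal/mol, the methoxymethyl member being the lower.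

The trifluoromethyl member comes to a barrier of 10.5 kcal/mol at ωB97M-V/def2-TZVP, the methoxymethyl member to one of 7.6 kcal/mol, a gap of 2.9 kcal/mol with the methoxymethyl member as the lower.

The trifluoromethyl member's barrier moves by +2.3 kcal/mol from M06-2X/def2-TZVP to ωB97M-V/def2-TZVP, the methoxymethyl member's by +2.5 kcal/mol; the gap between the two, counted as the methoxymethyl member's barrier less the trifluoromethyl member's, changes from -3.1 kcal/mol to -2.9 kcal/mol, by 0.2 kcal/mol.

With 104 pairs of 75 reactions of this class counted, 2.3 kcal/mol is the median size of a barrier's move and 0.1 kcal/mol that of a gap's; eight of ten gaps move by 0.2 kcal/mol or less; counted over the 74 pairs whose gap is called at M06-2X/def2-TZVP: the same order at ωB97M-V/def2-TZVP in 69, the other order in none, too close to call in 5; the count holds this pair too.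

Where a further pair of the class comes in, the gap at M06-2X/def2-TZVP stands for the gap at ωB97M-V/def2-TZVP, give or take 0.2 kcal/mol in eight cases of ten; against a gap's 0.1 kcal/mol, a barrier's own median move is 2.3 kcal/mol: twice as much or more; none of these numbers says how accurate either level is.

With 0.2 kcal/mol, the move of this pair's gap lies within the 0.2 kcal/mol that eight of ten keep; the methoxymethyl member has the lower barrier at M06-2X/def2-TZVP and at ωB97M-V/def2-TZVP alike: the order holds.

How often such an estimate holds was counted on some computed cases of the class; for further cases it may hold less often.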